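In `CC(=O)[C:4]#[N+:2][O-:5].C1COC([C:6]#[N:7])O1>>CC(=O)[c:4]1[n:2][o:5][c:6](C2OCCO2)[n:7]1` the bonds that have to be made are C4-N7 and O5-C6. As drawn, from left to right, this step is a 1,3-dipolar cycloaddition of a nitrile oxide to a cyano group. The nitrile oxide `CC(=O)[C:4]#[N+:2][O-:5]` has C4 triple-bonded to N2; N2 carries the formal positive charge, and O5, its single-bonded neighbour, carries the formal negative charge. C4 also bears an acetyl group, a carbonyl carbon with a methyl group on it. The second molecule, `[N:7]#[C:6]C1OCCO1`, has C6 triple-bonded to N7, and C6 bears a dioxolane ring through the ring carbon that stands between the two ring oxygens; that carbon also bears one hydrogen. The new bond C4-N7 joins the carbon end of the nitrile oxide to the nitrogen of the cyano group, and the new bond O5-C6 joins its oxygen end to the cyano carbon. C4-N2 and N7-C6, drawn as triple bonds in the reactants, stand as ring bonds in the product, and both formal charges are gone. The product `CC(=O)[c:4]1[n:2][o:5][c:6](C2OCCO2)[n:7]1` holds a new five-membered ring of C4, N2, O5, C6 and N7, with the acetyl group on C4 and the dioxolane ring on C6. Electronic energies in the gas phase, barriers from the separated molecules; both levels on geometries from B3LYP-D3(BJ)/def2-SVP. Between B3LYP-D3(BJ)/def2-SVP and B3LYP-D3(BJ)/def2-TZVP this step's barrier moves by +2.9 kcal/mol: from 8.0 kcal/mol to 10.9 kcal/mol. The 67 steps of its class computed alike show +2.6 kcal/mol in the median for that change, eight of ten between +1.9 kcal/mol and +3.4 kcal/mol: this step lies inside that span. Take the barrier at B3LYP-D3(BJ)/def2-SVP of a next step computed alike and add the median of its class; the barrier at B3LYP-D3(BJ)/def2-TZVP should lie within 0.8 kcal/mol of that: in eight of ten cases or more a counted step stayed within the allowance. Taken as it is, this step's barrier at B3LYP-D3(BJ)/def2-SVP misses the one at B3LYP-D3(BJ)/def2-TZVP by 2.9 kcal/mol; with the median added it reads 10.6 kcal/mol and misses by 0.3 kcal/mol: within the allowance. This step is one of the 67 steps counted.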